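We start at the reactant end of the path, with the two partners on the board. Let us write the whole step out: `FC(F)(F)C1(C(F)(F)F)C[C:7](=[S:9])C1.C[C:3](=[O:1])[O:4][OH:10]>>FC(F)(F)C1(C(F)(F)F)C[C:7](=[S:9]=[O:10])C1.C[C:3]([OH:1])=[O:4]`

The step drawn here, read from left to right, is an oxidation of a thiocarbonyl compound at sulfur to a sulfine (a thiocarbonyl oxide) by a peracid.

The thiocarbonyl compound `FC(F)(F)C1(C(F)(F)F)C[C:7](=[S:9])C1` is a four-membered carbon ring with two trifluoromethyl groups on one ring atom. C7 is another ring atom, double-bonded to S9, with a methylene group on either side. The peracid `C[C:3](=[O:1])[O:4][OH:10]` we read from its methyl group outward: C3 carries the carbonyl oxygen O1 and the oxygen O4, O4 is bonded to O10, and O10 carries H10.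

Now we lay the two sides of the arrow next to each other. Two bonds form and two break. S9-O10 forms and H10-O1 forms; O10-H10 breaks and O10-O4 breaks. So O10 passes from the peracid to sulfur, and H10 passes from O10 to O1. In the acid on the right, C3-O1 drops to a single bond and O4-C3 rises to a double bond. Two matters stay open on the board: where the transition state lies, and how the four bonds share the change in time.

By bond order is meant the Wiberg bond order in the IAO basis, by charge the IAO charge. Here the level is B3LYP-D3(BJ)/def2-SVP in the gas phase, energies are told in electronic energy and a barrier is measured from the complex of the two partners, save where something else is named.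

We keep our eyes on S9-O10 and O10-O4, with H10-O1 and O10-H10 beside them. In the calculation, 2% of the way along the stretch of the path in which the bonds change, the electronic energy at B3LYP-D3(BJ)/def2-SVP in the gas phase lies 7.1 kcal/mol above the complex of the two partners; S9-O10 measures 2.51 Å (bond order 0.09), H10-O1 measures 1.74 Å (0.10), O10-H10 measures 0.99 Å (0.74), O10-O4 measures 1.49 Å (0.89).

Where does the transition state lie? The transition state is reached at 48% of the stretch of the path in which the bonds change.

How high is the barrier? For this step the calculation finds a 15.9 kcal/mol barrier in electronic energy above the complex of the two partners at B3LYP-D3(BJ)/def2-SVP in the gas phase. Beside it stands a 23.9 kcal/mol barrier in electronic energy above the complex of the two partners at ωB97M-V/def2-TZVP//B3LYP-D3(BJ)/def2-SVP in the gas phase.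

Now the four bonds: do they change together or one after the other? Along the path H10-O1 lags behind S9-O10. Along the path O10-H10 lags behind O10-O4, and along the path H10-O1 and O10-H10 change together. The path has a single stage.

We return to S9-O10 and O10-O4, with H10-O1 and O10-H10 in view. On the path, 49% of the way along the stretch of the path in which the bonds change, the electronic energy at B3LYP-D3(BJ)/def2-SVP in the gas phase lies 15.8 kcal/mol above the complex of the two partners; S9-O10 measures 2.07 Å (bond order 0.53), H10-O1 measures 1.60 Å (0.17), O10-H10 measures 1.02 Å (0.69), O10-O4 measures 1.90 Å (0.44).

The path goes on beyond the point at 49% of that stretch: the energy there is still 59.7 kcal/mol above the minimum at the product end of the path. The calculation gives a -43.9 kcal/mol reaction energy in electronic energy between the minima at the two ends of the path at B3LYP-D3(BJ)/def2-SVP in the gas phase. The def2-SVP basis is too small for the bonds of oxidised sulfur. B3LYP-D3(BJ)/def2-SVP puts this step's reaction energy too high: on the same geometries ωB97M-V/def2-TZVP gives -52.8 kcal/mol.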